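Bonds to make in `C[N+:2](=[CH2:9])[N-:4]C(=O)C(F)(F)F.c1cc([C:7]#[CH:6])ccn1>>C[N:2]1[CH2:9][CH:6]=[C:7](c2ccncc2)[N:4]1C(=O)C(F)(F)F`: C9-C6 and N4-C7. The step drawn here, read from left to right, is a 1,3-dipolar cycloaddition of an azomethine imine to an alkyne.

Now the partners, one at a time. The azomethine imine is `C[N+:2](=[CH2:9])[N-:4]C(=O)C(F)(F)F`, with the three-atom chain C9, N2, N4. C9 is a methylene end, carrying two hydrogens and double-bonded to N2. N2 carries a methyl group and the formal positive charge. N4 carries the formal negative charge and a trifluoroacetyl group, attached through its carbonyl carbon, with the three fluorines on the carbon next to that one. The alkyne is `c1cc([C:7]#[CH:6])ccn1`, a terminal one: C6 carries the alkyne hydrogen, and C7 is joined to the pyridine ring at the position para to the ring nitrogen.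

Which end goes where, as drawn: C9 meets C6, the carbon with the hydrogen, and N4 meets C7, the carbon with the pyridine ring. C9-N2 drops to a single bond. C6-C7 drops to a double bond. The product `C[N:2]1[CH2:9][CH:6]=[C:7](c2ccncc2)[N:4]1C(=O)C(F)(F)F` has a new five-membered ring and no formal charges. C9 is now a ring methylene bonded to N2 and C6, C6 keeps its one hydrogen, C7 bears the pyridine ring and N4 bears the trifluoroacetyl group.

Geometries from B3LYP-D3(BJ)/def2-SVP; on them electronic energies in the gas phase, barriers from the separated molecules. -9.9 kcal/mol: by so much this step's barrier moves from B3LYP/def2-SVP, 12.7 kcal/mol, to B3LYP-D3(BJ)/def2-SVP, 2.8 kcal/mol. In its class, 54 steps computed alike, the same change comes to -7.6 kcal/mol in the median and to between -9.3 kcal/mol and -6.8 kcal/mol in eight of ten: this step lies under the lower end of that span. What carries over to a next step computed alike is the barrier at B3LYP/def2-SVP plus the class's median, with an allowance of 1.7 kcal/mol, as an estimate of the barrier at B3LYP-D3(BJ)/def2-SVP: the sum lay that near in eight of ten or more of the steps counted. This step's own barriers, 12.7 kcal/mol at B3LYP/def2-SVP and 2.8 kcal/mol at B3LYP-D3(BJ)/def2-SVP, differ by 9.9 kcal/mol; with the median added the sum reads 5.1 kcal/mol and misses by 2.3 kcal/mol: outside the allowance. None of the 54 steps counted is this step. B3LYP-D3(BJ)/def2-SVP puts this step's barrier too low: on the same geometries ωB97M-V/def2-TZVP gives 10.7 kcal/mol.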